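Start at the reactant end of the path, where every bond still stands as drawn. The step in full: `[CH:1]#[N+:5][O-:8].COc1ccc(C[C:4]#[CH:9])cc1>>COc1ccc(C[c:4]2[o:8][n:5][cH:1][cH:9]2)cc1`. As drawn, from left to right, this step is a 1,3-dipolar cycloaddition of a nitrile oxide to an alkyne.

Note to self: go through the atoms one at a time. The nitrile oxide `[CH:1]#[N+:5][O-:8]` is a chain of three heavy atoms. C1 carries one hydrogen and a triple bond to N5, N5 carries the formal plus charge, and O8, bound to N5, carries the formal minus charge. That hydrogen is the whole of the substitution on this partner.

The alkyne `[CH:9]#[C:4]Cc1ccc(OC)cc1` is terminal. C9 carries one hydrogen, and C4, at the other end of the triple bond, carries a methylene group. That methylene links the alkyne to a benzene ring, and a methoxy group stands para to the methylene on that ring. So the one substituent at the reacting atoms is the methylene on C4, and the benzene ring and its methoxy group stand one atom further out.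

Now, what has to change? Two new bonds join the molecules, one at each end of the chain. C1-C9 forms, from the carbon end of the nitrile oxide to the hydrogen-bearing alkyne carbon. O8-C4 forms, from the oxygen end to the alkyne carbon with the methylene group. The triple bonds C1-N5 and C9-C4 each become bonds of the new ring.

The product is `COc1ccc(C[c:4]2[cH:9][cH:1][n:5][o:8]2)cc1`. Walk round its ring: C1, N5, O8, C4, C9, and back to C1. It is an isoxazole. C4 is now bound to O8 and still holds its methylene group, so the methoxybenzyl group hangs on the ring carbon next to oxygen. C1 and C9 are neighbours in the ring, each with its hydrogen. The product as drawn has no formal charges. The benzene ring, the methoxy group and the methylene group come through as they went in.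

At the saddle point, the reacting atoms C1, N5, O8, C4 and C9 form a ring of five atoms.

Counted from the complex of the two partners, the energies are electronic, at B3LYP-D3(BJ)/def2-SVP in the gas phase; how far a bond has come is measured by the share made of its change in Wiberg bond order from end to end of the path. This step's barrier is 14.8 kcal/mol and its reaction energy -80.6 kcal/mol. The saddle point in numbers: C1-C9 2.21 Å (bond order 0.27) and O8-C4 2.45 Å (bond order 0.17). On the mean the two forming bonds have come 18% of their way at the saddle point; the 129 steps of its class computed alike show a median of 18%, eight of ten between 16% and 20%: this step lies inside that span. Cut in two at their median reaction energy, -76.2 kcal/mol, these steps part so: the more downhill half has its saddle points at a median of 17%, the other half at 19%: in this class the bonds have come less far at the saddle points of the more downhill steps; this step is of the more downhill half. Its class beside two others computed alike, in the order of their median reaction energies; each gives that median and the median of how far the bonds have come at the saddle points: this step's own class, 129 steps: -76.2 kcal/mol, 18%; 617 steps of the kind a hetero-Diels-Alder reaction of a diene with a heterodienophile: -15.4 kcal/mol, 43%; 36 steps of the kind a [2+2] cycloreversion of a beta-lactam to an alkene and an isocyanate: +13.8 kcal/mol, 66%. In this step's class the bonds have come within 2 points of the class's median in eight of ten or more of the steps: so much to allow for on a next step of the class; less far the more downhill that next step is.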